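`CCC[NH:1][CH:7]=O`

We begin with a ring of four atoms, N1, H1, H7 and C7, the ring that the reacting atoms form at the saddle point of the step `CCC[NH:1][CH:7]=O>>CCC[N:1]=[C:7]=O.[H][H]`. Let us read the drawing slowly. In the reactant, N1 carries the propyl chain and H1, and C7 carries H7 and a doubly bonded oxygen. On the right of the arrow, both hydrogens have left as one molecule, and the nitrogen and the carbon are doubly bonded, with the carbon still holding its oxygen. So the changes can be read straight from the board. N1-H1 breaks. C7-H7 breaks. H1-H7 forms, the one new bond of the step. N1-C7 rises to a double bond.

The saddle point and the minima on both sides were optimised at B3LYP-D3(BJ)/def2-SVP. Each other level, M06-2X/def2-TZVP and then ωB97M-V/def2-TZVP, is a single point on those same geometries. That leaves us with some open questions. How high does this saddle point stand above its reactant minimum? How far does that barrier differ from one level to the next, and in which direction? And what happens to the reaction energy when we change level?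

Let us fix our terms before we write any number: unless something else is named, an energy here is an electronic energy at B3LYP-D3(BJ)/def2-SVP in the gas phase, and a barrier is counted from the minimum at the reactant end of the path. We take the shifts ahead of the barriers, keeping the levels in the order we just named. For the first of the two other levels, going from B3LYP-D3(BJ)/def2-SVP to M06-2X/def2-TZVP//B3LYP-D3(BJ)/def2-SVP, in electronic energy in the gas phase, raises the barrier, counted from the minimum at the reactant end of the path, by 4.3 kcal/mol. Next on the board, going from B3LYP-D3(BJ)/def2-SVP to ωB97M-V/def2-TZVP//B3LYP-D3(BJ)/def2-SVP, in electronic energy in the gas phase, raises the barrier, counted from the minimum at the reactant end of the path, by 2.7 kcal/mol.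

With the shifts written up, we can put the barriers themselves beside them. On the geometries optimised at B3LYP-D3(BJ)/def2-SVP, the saddle point's and those of the minima on both sides, the barrier in electronic energy above the minimum at the reactant end of the path in the gas phase comes to 81.8 kcal/mol at B3LYP-D3(BJ)/def2-SVP, 86.1 kcal/mol at M06-2X/def2-TZVP and 84.5 kcal/mol at ωB97M-V/def2-TZVP.

One column remains on the board, for the two ends of the path, with the reactant on one side and the two products on the other. Here the calculation has a reaction energy of 24.3 kcal/mol in electronic energy between the minima at the two ends of the path at B3LYP-D3(BJ)/def2-SVP in the gas phase. Beside it we write a reaction energy of 24.5 kcal/mol in electronic energy between the minima at the two ends of the path at M06-2X/def2-TZVP//B3LYP-D3(BJ)/def2-SVP in the gas phase. The last entry in our column is a reaction energy of 25.9 kcal/mol in electronic energy between the minima at the two ends of the path at ωB97M-V/def2-TZVP//B3LYP-D3(BJ)/def2-SVP in the gas phase.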